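The reactant `CC(C)[C:7](/[CH:9]=[N:1]/C)=[N+:6]=[N-:2]` is an open chain with an isopropyl group on C7, a methyl group on N1 and a hydrogen on C9; the product is `CC(C)[c:7]1[cH:9][n:1](C)[n:2][n:6]1`. As drawn, from left to right, this step is a ring closure of an alpha-diazoimine to a 1,2,3-triazole. In the reactant, C7 is the diazo carbon, joined through N6 to the terminal nitrogen N2; N6 bears the formal positive charge and N2 the formal negative charge. C7 is also bonded to C9, and C9 is double-bonded to N1, the imine nitrogen. The product carries no formal charges and holds a five-membered ring of two carbons and three nitrogens. N1-N2 is the one new bond, joining the imine nitrogen to the diazo terminus, and no bond is gone as drawn. In the drawn product, C9-C7 rises to a double bond, and N1-C9 and C7-N6 drop to single bonds. Both levels are run on one set of geometries, from B3LYP-D3(BJ)/def2-SVP; all energies are electronic energies in the gas phase; by reaction energy is meant the difference between the reactant and the product, each at its lowest located minimum. The reaction energy of this step is -25.2 kcal/mol at M06-2X/def2-TZVP, -27.9 kcal/mol at ωB97M-V/def2-TZVP: a shift of -2.7 kcal/mol. Over 92 counted steps of this class, the shift has its median at -2.4 kcal/mol; -2.9 kcal/mol to -1.8 kcal/mol holds eight of ten; among those counted, this step lies inside that span. On a further step of the class, the reaction energy at ωB97M-V/def2-TZVP is estimated as the one at M06-2X/def2-TZVP less 2.4 kcal/mol, usually to within 0.6 kcal/mol, that span's farthest reach from its median; that margin is on the change of level alone. Applied to this step, the rule turns -25.2 kcal/mol into -27.6 kcal/mol (less 2.4 kcal/mol); the calculation at ωB97M-V/def2-TZVP has -27.9 kcal/mol; the two values lie 0.3 kcal/mol apart, inside the margin.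

How often such an estimate holds was counted on some computed cases of the class; for further cases it may hold less often.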